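In `FC(F)(F)Oc1ccc[c:3]([N:2]=[N+:5]=[N-:8])[n:9]1>>FC(F)(F)Oc1ccc[c:3]2[n:2][n:5][n:8][n:9]12`, the azide chain N2, N5, N8 hangs through N2 on C3, and the ring nitrogen N9 stands directly beside C3. The carbon on the other side of N9 carries the trifluoromethoxy group, so that group sits one atom away from the ring nitrogen. As drawn, the chain bears a formal positive charge on N5 and a formal negative charge on the terminal atom N8. The step drawn here, read from left to right, is an azide-tetrazole ring closure. N9-N8 is the one bond that forms, and N9 keeps its two bonds within the ring. The product side shows a five-membered ring fused to the six-membered ring of the starting molecule, and no bond breaks. In what follows, the charges are IAO charges and the bond orders are of Wiberg's kind, in the IAO basis, at B3LYP-D3(BJ)/def2-SVP. How far has N9-N8 come at the saddle point, and how long is it there? What has become of C3-N2 and N5-N8, which change in order while staying in place? Where between the two ends of the path does the saddle point lie? What happens to the charge on the two atoms that meet? And how high is the climb?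

The saddle point has a single imaginary frequency of 331i cm-1. Its geometry places N9-N8 at 1.84 Å at the transition state, with a bond order of 0.57 for N9-N8. For comparison, the closed ring has N9-N8 at 1.35 Å at the product end of the path. In terms of bonding, N9-N8 has made 48% of its change in bond order at the transition state. The two bonds of the chain stand at a bond order of 1.24 for C3-N2 and a bond order of 1.99 for N5-N8. This is a central transition state, and the path runs in one stage. The ring nitrogen has -0.34 e on N9 at the reactant end of the path and -0.18 e on N9 at the transition state. For the chain end, the pair of values is -0.12 e on N8 at the reactant end of the path and -0.07 e on N8 at the transition state.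

The energies come next. Throughout, the level is ωB97M-V/def2-TZVP//B3LYP-D3(BJ)/def2-SVP in the gas phase and the energies are given in electronic energy, unless something else is named; a barrier is counted from the reactant at its lowest located minimum. The calculation gives a barrier of 24.8 kcal/mol in electronic energy above the reactant at its lowest located minimum at ωB97M-V/def2-TZVP//B3LYP-D3(BJ)/def2-SVP in the gas phase. Does a surrounding continuum alter that height? Going from the gas phase to the SMD (solvation model based on density) continuum model of acetonitrile at B3LYP-D3(BJ)/def2-SVP, in electronic energy, lowers the barrier, counted from the reactant at its lowest located minimum, by 2.6 kcal/mol. Where does the step end? Its two sides are separated by a 5.9 kcal/mol reaction energy in electronic energy between the separate, relaxed molecules of the two sides at ωB97M-V/def2-TZVP//B3LYP-D3(BJ)/def2-SVP in the gas phase.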